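The fluoro member is `F/[CH:1]=[CH:9]/[CH:4]=[CH2:8].C1CC1[CH:7]=[O:3]>>F[C@@H:1]1[CH:9]=[CH:4][CH2:8][O:3][C@@H:7]1C1CC1`, and the hydrogen member is `[CH2:1]=[CH:9][CH:4]=[CH2:8].C1CC1[CH:7]=[O:3]>>C1CC1[C@@H:7]1[CH2:1][CH:9]=[CH:4][CH2:8][O:3]1`. The two reactions shown share their class: either one, taken from left to right as drawn, is a hetero-Diels-Alder reaction of a diene with a heterodienophile.

One atom separates the two structures: on C1, the fluoro member carries a fluorine where the hydrogen member carries a hydrogen. On the left-hand side of each reaction stand two molecules. One is a diene, the four-carbon chain C1, C9, C4, C8 with its double bonds at C1-C9 and C4-C8. The other is an aldehyde, whose carbon C7 bears a cyclopropyl ring and is double-bonded to O3. On the right-hand side stands one molecule, with a six-membered ring of C1, C9, C4, C8, O3 and C7. Two bonds form in both members: C1-C7 and C8-O3. C1-C9, C4-C8 and C7-O3 each drop to a single bond, and C9-C4 rises to a double bond. The fluorine sits directly on an atom whose bonds change. On the left-hand side C1 is the end carbon of the diene, bonded to C9. On the right-hand side C1 is a ring carbon, bonded to C9 and C7. In the hydrogen member, a second hydrogen on C1 takes that place on both sides.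

The reaction energies compared come from the single level B3LYP-D3(BJ)/def2-SVP, for the gas phase; one definition serves both members: right-hand side less left-hand side, taken between the separate, relaxed molecules of the two sides; the structures of reactants and products were optimised once, at B3LYP-D3(BJ)/def2-SVP, and their harmonic frequencies come from that level too; reaction energies are ranked with their signs, the more negative being the lower, and not ranked at 1.0 kcal/mol or less apart; the conditions behind a free energy are an ideal gas at 1 atm for each molecule, and 298.15 K; where two molecules become one, the free motion of two is traded for vibration in one, and the entropy so lost puts the reaction energy in free energy above the electronic one. In electronic energy the fluoro member shows a reaction energy of -21.7 kcal/mol, the hydrogen member one of -22.6 kcal/mol: too close to call, the difference being 0.9 kcal/mol. For the reaction energy in free energy the calculation returns -3.0 kcal/mol for the fluoro member and -4.5 kcal/mol for the hydrogen member; the two differ by 1.5 kcal/mol, with the hydrogen member the lower. Subtracting the fluoro member's reaction energy from the hydrogen member's gives the energy of a formal exchange: the hydrogen member's reaction forwards, the fluoro member's backwards. From electronic energy to free energy, +18.7 kcal/mol is the shift of the fluoro member's reaction energy and +18.1 kcal/mol that of the hydrogen member's; that takes the difference from -0.9 kcal/mol to -1.5 kcal/mol: a change of 0.6 kcal/mol. Within the class (479 counted pairs from 470 reactions), a reaction energy shifts by 18.9 kcal/mol in the median, a difference by 0.3 kcal/mol (sizes only); eight in ten differences change by 0.7 kcal/mol at most; of 337 pairs with a lower member in electronic energy, that member is still the lower in free energy in 317, the other one in none, and the call is too close in 20; this pair is one of the pairs counted for the class. For one more pair from the class, the difference in electronic energy serves as the estimate in free energy, to within 0.7 kcal/mol eight times out of ten; in 317 of the 337 ranked pairs the lower member stays the same; single reaction energies are shifted at least twice as much, 18.9 kcal/mol against 0.3 kcal/mol in the median; what is measured is the change of the kind of energy, not the error of the harmonic treatment. For this pair the rule is off by 0.6 kcal/mol, a miss within the 0.7 kcal/mol that covers eight pairs in ten; no ranking can be given in electronic energy; in free energy the hydrogen member is the lower.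

How often such an estimate holds was counted on some computed cases of the class; for further cases it may hold less often.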